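`C[Se@@:8](=[O:4])[CH2:3][CH2:6]c1ccc(C#N)cc1`

Which bonds have to be made and broken among O4, H6, C6, C3 and Se8 in `C[Se@@:8](=[O:4])[CH2:3][CH2:6]c1ccc(C#N)cc1>>C[Se:8][OH:4].N#Cc1ccc([CH:6]=[CH2:3])cc1`?

The step drawn here, read from left to right, is a selenoxide syn elimination.

What stands on the left? A single molecule, with no formal charge drawn on any atom. Se8 carries three groups as drawn: a methyl group, O4 through a double bond, and the methylene carbon C3. The drawing marks Se8 as a stereocentre. C3 is joined to C6, a second methylene carbon, and these two carbons make up the whole chain between the selenium and the ring. C6 bears H6, one further hydrogen and a six-membered benzene ring. A cyano group stands on the ring carbon opposite the one that bears C6.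

Which bonds change? One bond forms: H6-O4, which links the hydrogen of C6 to the oxygen on Se8. Two bonds break: H6-C6 and C3-Se8. C6-C3 rises to a double bond. The methyl group on Se8, the benzene ring and the cyano group stand outside these changes.

What stands on the right? Two molecules, `C[Se:8][OH:4]` and `[CH2:3]=[CH:6]c1ccc(C#N)cc1`. In `C[Se:8][OH:4]`, O4 now bears the former H6 and is singly bound to Se8, and the selenium bears the methyl group as its only carbon. In `[CH2:3]=[CH:6]c1ccc(C#N)cc1`, the new double bond joins C6, which now bears one hydrogen and the ring, to C3, a terminal carbon with two hydrogens.

Counted from the reactant at its lowest located minimum; in this class one molecule passes through the saddle point; all at B3LYP-D3(BJ)/def2-SVP, geometries and harmonic frequencies too, as an ideal gas at 298.15 K and 1 atm. A Gibbs free energy of activation adds to the electronic barrier the changes in zero-point energy, thermal enthalpy and, times minus the temperature, entropy. The barrier goes from 18.2 kcal/mol in electronic energy to 14.0 kcal/mol in free energy: by -4.2 kcal/mol. By itself the entropy term is -0.4 kcal/mol: on one molecule's way to the saddle point, translation and nearly all rotation stay as they were. Four in five of 69 counted reactions of the class show a correction from -4.3 kcal/mol to -3.0 kcal/mol, median -3.6 kcal/mol; here it lies inside that range. For a further reaction of the class: its electronic barrier less 3.6 kcal/mol, margin 0.7 kcal/mol: enough in at least four of five counted reactions. For this reaction the median correction gives 14.6 kcal/mol, the computed barrier 14.0 kcal/mol: a gap of 0.6 kcal/mol, inside the margin.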